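In `COC(=O)[CH2:7][C:5](C)(C)[O:4][C:1](SC)=[S:8]>>COC(=O)[CH:7]=[C:5](C)C.CS[C:1](=[O:4])[SH:8]`, C7 carries the ester group and two hydrogens, one of them H7, and its neighbour C5 carries two methyl groups and O4. C5 bears no hydrogen.

As drawn, from left to right, this step is a Chugaev elimination.

What is the molecule on the left? One molecule stands there, `COC(=O)[CH2:7][C:5](C)(C)[O:4][C:1](=[S:8])SC`. Its chain runs from the ester group through C7 to C5, and O4 links C5 to C1. C1 bears a methylsulfanyl group and is doubly bonded to S8.

What stands on the right? Two molecules stand there. One is the unsaturated ester `COC(=O)[CH:7]=[C:5](C)C`, an alkene with the ester group at C7 and the two methyl groups at C5. The other is `CS[C:1](=[O:4])[SH:8]`, in which C1 carries the methylsulfanyl group, O4 and S8, with the former H7 on S8.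

Which bonds are new, and which are gone? H7-S8 forms and H7-C7 breaks: H7 passes from C7 to S8. C5-O4 breaks. C7-C5 rises to a double bond, O4-C1 rises to a double bond, and C1-S8 drops to a single bond.

Each reaction energy is taken between the separate, relaxed molecules of the two sides; one set of geometries, optimised at B3LYP-D3(BJ)/def2-SVP, serves both levels; all energies are electronic energies in the gas phase.

This step's reaction energy is 0.6 kcal/mol at B3LYP/def2-SVP and 9.9 kcal/mol at B3LYP-D3(BJ)/def2-SVP, a shift of +9.3 kcal/mol.

In this class, with 224 steps counted, the same change of level shifts the reaction energy by +7.8 kcal/mol in the median, by +5.5 kcal/mol to +10.0 kcal/mol in eight of ten; this step is not among those counted; it lies inside that span.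

As to a further step of the class, the estimate of the reaction energy at B3LYP-D3(BJ)/def2-SVP is the value at B3LYP/def2-SVP plus 7.8 kcal/mol, usually to within 2.3 kcal/mol (how far that span reaches from its median); the margin tells how well the one level can stand in for the other in this class, not how accurate either is.

For this step the rule yields 0.6 kcal/mol plus 7.8 kcal/mol, that is 8.4 kcal/mol; the value computed at B3LYP-D3(BJ)/def2-SVP is 9.9 kcal/mol, 1.5 kcal/mol away, inside the margin; the rule aside, 9.3 kcal/mol separates the value at B3LYP/def2-SVP from the value at B3LYP-D3(BJ)/def2-SVP.

How often such an estimate holds was counted on some computed cases of the class; for further cases it may hold less often.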